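Start with the two molecules as drawn. In `CO[B:6](OC)[CH2:4]/[CH:1]=[CH:8]/C` the boron B6 carries two methoxy groups and the methylene C4; C4 is joined to C1, and C1 is doubly bonded to C8, which bears a methyl group. In `C[CH:5]=[O:3]` the carbonyl carbon C5 bears a methyl group and is doubly bonded to O3.

Which bonds change on the way to `CO[B:6](OC)[O:3][C@H:5](C)[C@@H:8](C)[CH:1]=[CH2:4]`? C8-C5 forms and B6-O3 forms, while C4-B6 breaks. C1-C4 rises to a double bond, C8-C1 drops to a single bond, and O3-C5 drops to a single bond. At the transition state the reacting atoms form a ring of six atoms, in the boat shape.

How high would one set the barrier from the structures alone? The forecaster pictured the empty orbital on boron binding the carbonyl oxygen, so that the carbonyl carbon would be open to attack by the allyl terminus. It reasoned that the two methoxy groups would feed that orbital and blunt the boron's acidity. The forecaster expected the boat to cost something beyond the chair, with eclipsing between the methyl groups and the methoxy groups.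

What of the reaction energy? The forecaster reasoned that a weak carbonyl pi bond and a carbon-boron bond would be traded for a strong boron-oxygen bond and a new carbon-carbon bond. It expected the move of the alkene to a terminal position to cost something.

Now an energy is needed, and its convention with it: what follows is electronic energy at ωB97M-V/def2-TZVP on geometries from B3LYP-D3(BJ)/def2-SVP in the gas phase wherever nothing else is named, with each barrier counted from the separated molecules. For the saddle point the calculation finds a barrier of 14.0 kcal/mol in electronic energy above the separated molecules at ωB97M-V/def2-TZVP//B3LYP-D3(BJ)/def2-SVP in the gas phase. The blind forecast of 17.0 kcal/mol for the barrier in electronic energy above the separated molecules at ωB97M-V/def2-TZVP//B3LYP-D3(BJ)/def2-SVP in the gas phase came out 3.0 kcal/mol too high. On the energy of the whole step, the blind forecast of -26.0 kcal/mol for the reaction energy in electronic energy between the separate, relaxed molecules of the two sides at ωB97M-V/def2-TZVP//B3LYP-D3(BJ)/def2-SVP in the gas phase came out 16.4 kcal/mol too high.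

What does the same saddle point give in other kinds of energy? With the vibrations counted in, going from electronic energy to electronic energy with zero-point energy at B3LYP-D3(BJ)/def2-SVP in the gas phase raises the barrier, counted from the separated molecules, by 2.0 kcal/mol. Next, going from electronic energy to enthalpy at B3LYP-D3(BJ)/def2-SVP in the gas phase moves the barrier, counted from the separated molecules, by 0.5 kcal/mol, which counts as about the same. One kind further, going from electronic energy to free energy (harmonic, 1 atm) at B3LYP-D3(BJ)/def2-SVP in the gas phase raises the barrier, counted from the separated molecules, by 17.0 kcal/mol.

How are the soft vibrations handled? In the treatment after Grimme each vibration's entropy lies between that of a harmonic oscillator and that of a free rotor, closer to the rotor the softer the vibration, while zero-point energy and enthalpy stay harmonic. With it the computed value is a barrier of 30.4 kcal/mol in free energy (low modes after Grimme, 1 atm) above the separated molecules at ωB97M-V/def2-TZVP//B3LYP-D3(BJ)/def2-SVP in the gas phase.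

Which standard state is meant? Kept harmonic and moved to the other standard state, the same saddle point has a barrier of 29.1 kcal/mol in free energy (harmonic, 1 M) above the separated molecules at ωB97M-V/def2-TZVP//B3LYP-D3(BJ)/def2-SVP in the gas phase.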